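`C/[N:1]=[C:3](\N)[CH:2]=[N+:5]=[CH-:7]`

Let us put the bonds on the board. N1-C7 forms, and that is the one new bond as drawn. Around it, the drawn structures show C2-N5 drop to a single bond, C3-C2 rise to a double bond, and N1-C3 drop to a single bond. The open chain is `C/[N:1]=[C:3](\N)[CH:2]=[N+:5]=[CH-:7]`. In it N1 carries a methyl group and is doubly bonded to C3, C3 also bears the amino group, C2 links C3 to the positively charged N5, and C7 is the terminal carbon with the negative formal charge. The product is `C[n:1]1[cH:7][n:5][cH:2][c:3]1N`, a ring that contains both nitrogens, still with the methyl group on N1 and the amino group on C3.

We trace the chain from N1 through C3, C2 and N5 to C7. At the saddle point the reacting atoms form a ring of five atoms.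

The saddle point and the minima on both sides of it were optimised at B3LYP-D3(BJ)/def2-SVP, and each further level is a single point on those geometries. Now we need a convention: energies are given in electronic energy at B3LYP-D3(BJ)/def2-SVP in the gas phase, unless something else is named, and a barrier is counted from the minimum at the reactant end of the path.

What do we want to learn here? How high is the climb to this ring closure? How does that number move when we keep the geometries and change the level? Does it matter whether we only take away the correction term, or go over to another level with the other basis set?

We take the shifts one at a time, starting with the level closest in name. As the calculation has it, in electronic energy in the gas phase, the change from B3LYP-D3(BJ)/def2-SVP to B3LYP/def2-SVP//B3LYP-D3(BJ)/def2-SVP moves the barrier, counted from the minimum at the reactant end of the path, by 0.7 kcal/mol, which counts as about the same. Next on the board, in electronic energy in the gas phase, the change from B3LYP-D3(BJ)/def2-SVP to M06-2X/def2-TZVP//B3LYP-D3(BJ)/def2-SVP raises the barrier, counted from the minimum at the reactant end of the path, by 1.6 kcal/mol. For the remaining level, in electronic energy in the gas phase, the change from B3LYP-D3(BJ)/def2-SVP to ωB97M-V/def2-TZVP//B3LYP-D3(BJ)/def2-SVP moves the barrier, counted from the minimum at the reactant end of the path, by 0.2 kcal/mol, which counts as about the same.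

Now we write the barriers themselves underneath, in the same order of levels. The computed values stand side by side: on the geometries optimised at B3LYP-D3(BJ)/def2-SVP, the saddle point's and those of the minima on both sides, the barrier in electronic energy above the minimum at the reactant end of the path in the gas phase comes to 3.1 kcal/mol at B3LYP-D3(BJ)/def2-SVP, 3.8 kcal/mol at B3LYP/def2-SVP, 4.7 kcal/mol at M06-2X/def2-TZVP and 3.0 kcal/mol at ωB97M-V/def2-TZVP.

That leaves the other end of the path, the energy between open chain and ring. At the geometry's own level the calculation finds a -54.7 kcal/mol reaction energy in electronic energy between the minima at the two ends of the path at B3LYP-D3(BJ)/def2-SVP in the gas phase. We then write a -54.0 kcal/mol reaction energy in electronic energy between the minima at the two ends of the path at B3LYP/def2-SVP//B3LYP-D3(BJ)/def2-SVP in the gas phase. Below it stands a -58.7 kcal/mol reaction energy in electronic energy between the minima at the two ends of the path at M06-2X/def2-TZVP//B3LYP-D3(BJ)/def2-SVP in the gas phase. The bottom line of the board holds a -59.6 kcal/mol reaction energy in electronic energy between the minima at the two ends of the path at ωB97M-V/def2-TZVP//B3LYP-D3(BJ)/def2-SVP in the gas phase.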